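`CC[C:6]#[C:5][CH2:4][O:9][S@@:2](=O)CC`

Bonds to make and break here: C6-S2 and C4-O9, read off `CC[C:6]#[C:5][CH2:4][O:9][S@@:2](=O)CC>>CC[C:6](=[C:5]=[CH2:4])[S@:2](=O)(CC)=[O:9]`. The step drawn here, read from left to right, is a [2,3] rearrangement of a propargyl sulfinate to an allenyl sulfone.

On the left, S2 carries an ethyl group, an oxo oxygen and O9, and O9 links it to the methylene carbon C4. S2 is drawn there as a stereocentre. C4 is bonded to C5, and C5 and C6 are the two alkyne carbons; C6 carries the other ethyl group. C6-S2 is the new bond, and it joins the sulfur to the alkyne carbon with the ethyl group on it. C4-O9 breaks, which leaves O9 on sulfur alone. O9-S2 rises to a double bond, so S2 ends up with two oxo oxygens, an ethyl group and C6: the sulfone. C5-C4 rises to a double bond, and C6-C5, triple on the left, is double on the right. That makes C6, C5 and C4 the allene, with C5 in the middle, C4 as its methylene end and C6 bearing the ethyl group and the sulfur. At the saddle point the reacting atoms S2, O9, C4, C5 and C6 form a ring of five atoms.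

Nothing was optimised in a solvent model: the gas-phase geometries are kept, and the energy in such a model is computed on them as they are; every barrier is taken from the reactant at its lowest located minimum; the barriers told here are electronic energies, all at B3LYP-D3(BJ)/def2-SVP. This step's barrier is 34.4 kcal/mol in the gas phase and 32.4 kcal/mol in a conductor-like polarizable continuum model of acetonitrile; that makes a shift of -2.0 kcal/mol. Across the 79 steps counted in this class, the median shift of the barrier is -1.9 kcal/mol; eight of ten lie between -3.1 kcal/mol and -1.3 kcal/mol; this step belongs to those counted and lies within that span. As for a further step of this class, to get the barrier in the conductor-like model of acetonitrile, take 1.9 kcal/mol off the one in the gas phase; the margin that goes with the estimate is 1.2 kcal/mol, the farthest that the span runs from its median; the margin takes up the spread of the shift: how near a continuum model comes to a real solvent is another matter; at 1.2 kcal/mol the margin is over half of the median's 1.9 kcal/mol: the rule says which way the barrier shifts rather than how far. Taking this step as the case, 34.4 kcal/mol less 1.9 kcal/mol is 32.5 kcal/mol, and the calculation in the conductor-like model of acetonitrile has 32.4 kcal/mol; the gap, 0.1 kcal/mol, lies inside the margin; with nothing taken off the gap would be 2.0 kcal/mol.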